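Question: for the transfer of two hydrogen atoms in `C[N:3]=[CH2:6].[NH2:1][NH2:4]>>C[NH:3][CH3:6].[H]/[N:1]=[N:4]\[H]`, how high is the barrier, and how does the number move when the level of theory is changed while the structures are kept?

Answer. Start from the structures as drawn. In `C[N:3]=[CH2:6]` the nitrogen N3 carries a methyl group and is joined by a double bond to C6, a terminal methylene carbon. In `[NH2:1][NH2:4]` the two nitrogens N1 and N4 are joined by a single bond, and each bears two hydrogens; H1 sits on N1 and H4 sits on N4. The products are `C[NH:3][CH3:6]` and `[H]/[N:1]=[N:4]\[H]`. Reading one side against the other gives the list of changes. C6-H1 forms and N3-H4 forms. H1-N1 breaks and H4-N4 breaks. C6-N3 drops to a single bond, and N4-N1 rises to a double bond. Each nitrogen of the hydrogen-giving molecule keeps one hydrogen. At the saddle point the reacting atoms N1, H1, C6, N3, H4 and N4 form a ring of six atoms.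

The saddle point and the minima on both sides were optimised at B3LYP-D3(BJ)/def2-SVP, and each other level is a single point on those structures. Three things are open. How high is the climb at the geometry's own level? What does the reaction energy come to there? How does each number answer to a change of level?

A convention is needed before any energy: what follows is electronic energy at B3LYP-D3(BJ)/def2-SVP in the gas phase wherever nothing else is named, with each barrier counted from the separated molecules. For the climb the calculation gives a 28.5 kcal/mol barrier in electronic energy above the separated molecules at B3LYP-D3(BJ)/def2-SVP in the gas phase. For the balance between the two sides it gives a reaction energy of 6.4 kcal/mol in electronic energy between the separate, relaxed molecules of the two sides at B3LYP-D3(BJ)/def2-SVP in the gas phase.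

Next comes the level of the same name with the dispersion term left out. The calculation gives a 33.1 kcal/mol barrier in electronic energy above the separated molecules at B3LYP/def2-SVP//B3LYP-D3(BJ)/def2-SVP in the gas phase. Set against the geometry's own level, going from B3LYP-D3(BJ)/def2-SVP to B3LYP/def2-SVP//B3LYP-D3(BJ)/def2-SVP, in electronic energy in the gas phase, raises the barrier, counted from the separated molecules, by 4.6 kcal/mol. The two sides are separated by a reaction energy of 6.7 kcal/mol in electronic energy between the separate, relaxed molecules of the two sides at B3LYP/def2-SVP//B3LYP-D3(BJ)/def2-SVP in the gas phase.

The remaining level differs in both parts of its name. Here the calculation gives a 43.5 kcal/mol barrier in electronic energy above the separated molecules at ωB97M-V/def2-TZVP//B3LYP-D3(BJ)/def2-SVP in the gas phase, along with a reaction energy of 7.6 kcal/mol in electronic energy between the separate, relaxed molecules of the two sides at ωB97M-V/def2-TZVP//B3LYP-D3(BJ)/def2-SVP in the gas phase. Against the geometry's own level, going from B3LYP-D3(BJ)/def2-SVP to ωB97M-V/def2-TZVP//B3LYP-D3(BJ)/def2-SVP, in electronic energy in the gas phase, raises the barrier, counted from the separated molecules, by 15.0 kcal/mol.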